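`CC(C)(C)[SiH2:9][O:3]/[CH:6]=[CH:8]\[C:7](C)=[O:4]`

A: In the reactant, Si9 carries a tert-butyl group and two hydrogens and is bonded to O3. O3 sits on C6, C6 carries one hydrogen and is double-bonded to C8, and C8 bears one hydrogen and an acetyl group, whose carbonyl carbon is C7 and whose oxygen is O4. The step as drawn is `CC(C)(C)[SiH2:9][O:3]/[CH:6]=[CH:8]\[C:7](C)=[O:4]>>CC(C)(C)[SiH2:9][O:4]/[C:7](C)=[CH:8]\[CH:6]=[O:3]`.

B: What has to change between the two ends?

A: Si9 ends up on O4. The tert-butyl group stays on Si9, the methyl group stays on C7, and the carbon chain keeps its sequence.

B: Which bonds does that touch?

A: O4-Si9 forms and O3-Si9 breaks. The rest is a relay of double bonds along the chain: C7-C8 rises to a double bond, C6-O3 rises to a double bond, O4-C7 drops to a single bond and C8-C6 drops to a single bond.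

B: How many atoms lie between the two oxygens?

A: Three carbons: C6, C8 and C7. The bond C8-C6 is drawn as a double bond with O3 and C7 on the same side of it, so the oxygen bearing silicon and the acetyl group are cis as drawn.

B: And the other end of the step?

A: The product `C/[C:7](=[CH:8]/[CH:6]=[O:3])[O:4][SiH2:9]C(C)(C)C` has Si9 on O4, and O4 sits on C7, which still bears the methyl group. C6 is now an aldehyde carbon with O3 as its carbonyl oxygen, and O4 and C6 stand on the same side of the bond C7-C8.

B: Does either end carry a formal charge?

A: Neither does; both ends are neutral as drawn.

B: How high is the pass for this silicon shift?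

A: No structure was relaxed in a solvent: each number there rests on single points at the gas-phase geometries and is set against the gas phase; energies are electronic, at B3LYP-D3(BJ)/def2-SVP, the barrier counted from the minimum at the reactant end of the path; 0.5 kcal/mol or less counts as about the same. In the calculation, the transfer of Si9 from O3 to O4 has a barrier of 4.7 kcal/mol in the gas phase.

B: Acetonitrile lowers the barrier by 1.3 kcal/mol in the conductor-like model and lowers it by 1.5 kcal/mol in SMD.

A: Toluene lowers the barrier by 0.7 kcal/mol in the conductor-like model and lowers it by 0.6 kcal/mol in SMD.

B: Acetonitrile leaves the barrier 0.6 kcal/mol below where toluene leaves it, both in the conductor-like model.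

A: Charges are IAO charges. The labelled atoms are the silicon Si9, the two oxygens O3 and O4, and the three chain carbons C6, C8 and C7: at them O4-Si9 forms, O3-Si9 breaks, C7-C8 and C6-O3 rise to double bonds, and O4-C7 and C8-C6 drop to single bonds. At the transition state the labelled atoms bear about as much charge, signs aside, as at the reactant end of the path. Take 100 steps computed alike whose labelled atoms bear about as much charge, signs aside, at the transition state: acetonitrile in the conductor-like model lowers the barrier in 46 of them, leaves it about the same in 36 and raises it in 18; this step is among the 46 with the lower barrier; in SMD acetonitrile lowers this step's barrier.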